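In the reactant of `COC(=O)[C:7]1=[CH:8][C@@H:2]2[C@@H](c3ccco3)C[C@H:5]1[O:1][C:4]2=O>>COC(=O)[C:7]1=[CH:5]C[C@H](c2ccco2)[CH:2]=[CH:8]1.O=[C:4]=[O:1]`, a methyl ester group sits on C7, and C7 is doubly bonded to C8. C8 is joined to C2, and C2 to a saturated carbon bearing a furan ring, attached through the furan carbon next to its oxygen. A methylene carbon links that saturated carbon to C5, and C5 is joined back to C7, which closes a six-membered carbon ring. C2 and C5 are also linked across this ring by a lactone unit: C2 is bonded to the carbonyl carbon C4, C4 to O1, and O1 to C5. No atom carries a formal charge. One molecule gives two in this step. C2-C4 and C5-O1 break, which frees C4 with O1 and its carbonyl oxygen as carbon dioxide, and O1-C4 rises to a double bond. In the remaining six-membered ring, C2-C8 and C7-C5 each rise to a double bond, and C8-C7 drops to a single bond. C2 and C5 now bear one hydrogen each besides their ring bonds. We have computed 57 reactions of this reaction's class ourselves and counted them into a card (a summary in numbers, counted over reactions of one class); as drawn, each of them is a retro-Diels-Alder loss of carbon dioxide from the bicyclic adduct of a 2-pyrone and an alkene; these reactions all start from the adduct of 2-pyrone, methyl 2-pyrone-3-carboxylate or methyl 2-pyrone-5-carboxylate, and a monosubstituted alkene. The level is ωB97M-V/def2-TZVP//B3LYP-D3(BJ)/def2-SVP in the gas phase, the energies are electronic, and a barrier counts from the minimum at the reactant end of the path. 38.5 kcal/mol is the card's median barrier, and 35.9 kcal/mol to 39.8 kcal/mol holds eight of ten of its barriers. As an estimate for a member left out, the median of the others has a mean absolute error of 1.1 kcal/mol; for 81% of the members it lies within two kcal/mol. For this reaction, left out of the count, the card says 38.5 kcal/mol. This reaction's barrier from the calculation itself is 38.3 kcal/mol. Against the card's middle eight tenths this barrier lies inside the span. Estimate and calculation lie 0.2 kcal/mol apart, the estimate too high; on the mean the card errs by 1.1 kcal/mol, so this miss is the smaller. At the saddle point, C2-C4 measures 1.79 Å to 1.84 Å in eight of ten of the card's reactions, 1.83 Å by the card's estimate and 1.84 Å in the calculation; C5-O1 measures 2.12 Å to 2.19 Å in eight of ten of the card's reactions, 2.14 Å by the card's estimate and 2.13 Å in the calculation.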